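The alkene `CO[C:6](C)=[CH2:4]` carries a methoxy group and a methyl group on C6, while C4 is a bare methylene end. The azide `Clc1ccc([N:7]=[N+:1]=[N-:5])cc1` carries a 4-chlorophenyl ring on N7, and N5 is the open end of the chain of three nitrogens. In `N#Cc1ccc([N:7]=[N+:1]=[N-:5])cc1` the same ring carries a cyano group in place of the chlorine.

Where does the one change sit? The chlorine and the cyano group each stand para to N7 on the ring. The group gains no bond in the reaction, and the ring carbon that holds it gains none.

Which bonds must change? The reaction as drawn is `Clc1ccc([N:7]=[N+:1]=[N-:5])cc1.CO[C:6](C)=[CH2:4]>>CO[C@:6]1(C)[N:7](c2ccc(Cl)cc2)[N:1]=[N:5][CH2:4]1`. N7-C6 forms and N5-C4 forms, and a ring of five atoms closes. C6-C4 drops to a single bond. N7-N1 drops to a single bond. The 4-cyanophenyl member makes the same bonds at the same atoms.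

What should the group do to the barrier? The forecaster reasoned that the methoxy group would push electron density into the double bond. It reasoned that the azide would therefore act as the electron acceptor. The forecaster argued that whatever lowered the empty orbital of the azide would speed the reaction. A cyano group should pull on that orbital strongly, and a chlorine should change it less. The forecaster concluded that the 4-cyanophenyl member would have the lower barrier. It reasoned that the benzene ring between the group and the reacting centre would temper the effect, and it guessed a size for the gap.

Here the level is ωB97M-V/def2-TZVP//B3LYP-D3(BJ)/def2-SVP in the gas phase, energies are told in electronic energy and a barrier is measured from the separated molecules, save where something else is named. The blind forecast that the 4-cyanophenyl member would have the lower barrier holds: the barrier in electronic energy above the separated molecules at ωB97M-V/def2-TZVP//B3LYP-D3(BJ)/def2-SVP in the gas phase for the 4-cyanophenyl member, 18.3 kcal/mol, is lower than that for the 4-chlorophenyl member, 19.5 kcal/mol. In the calculation, the barrier in electronic energy above the separated molecules at ωB97M-V/def2-TZVP//B3LYP-D3(BJ)/def2-SVP in the gas phase of the 4-cyanophenyl member lies 1.2 kcal/mol below that of the 4-chlorophenyl member. As to the size of that gap, the blind forecast of 2.0 kcal/mol for the gap by which the 4-cyanophenyl member would lie below the other, both barriers taken in electronic energy above the separated molecules at ωB97M-V/def2-TZVP//B3LYP-D3(BJ)/def2-SVP in the gas phase, came out 0.8 kcal/mol too large, which counts as a hit.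

Now the transition states. The aryl ring hangs on N7. The bond to ask about is N7-C6, beside N5-C4. By bond order is meant the Wiberg bond order in the IAO basis, by charge the IAO charge, at B3LYP-D3(BJ)/def2-SVP. At the transition state of the 4-chlorophenyl member, N7-C6 is less advanced than N5-C4. At the transition state of the 4-cyanophenyl member, N7-C6 is less advanced than N5-C4.

What else can be set side by side? The two members are about the same in the mean share of their change in bond order that the two forming bonds have made, the charge on N7, the charge on N5, the charge on C6, the charge on C4 and the synchronicity, all at the transition state. Along the path, the transition state is early in both members.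

Where does the step end? The products are `CO[C@@:6]1(C)[CH2:4][N:5]=[N:1][N:7]1c1ccc(Cl)cc1` and `CO[C@@:6]1(C)[CH2:4][N:5]=[N:1][N:7]1c1ccc(C#N)cc1`, each with the methoxy and methyl groups on C6 and the aryl ring on N7. The reaction energy in electronic energy between the separate, relaxed molecules of the two sides at ωB97M-V/def2-TZVP//B3LYP-D3(BJ)/def2-SVP in the gas phase for the 4-chlorophenyl member, -30.4 kcal/mol, and that for the 4-cyanophenyl member, -30.9 kcal/mol, are about the same.

And at the level of the geometries? The barrier in electronic energy above the separated molecules at B3LYP-D3(BJ)/def2-SVP in the gas phase for the 4-chlorophenyl member, 12.0 kcal/mol, is higher than that for the 4-cyanophenyl member, 10.7 kcal/mol.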